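I start with the drawing. The partner `C/[N:2]=[N+:8](\C)[N-:6]C(=O)N(C)C` has a chain of three nitrogens: N6, N8 and N2. N6 carries the formal negative charge and the dimethylamide group. N8 carries the formal positive charge and a methyl group. N2 carries a methyl group too. The alkyne is `[CH:9]#[C:5]C` in one member and `[CH:9]#[C:5]C(F)(F)F` in the other. C9 is the terminal carbon and carries hydrogen. C5 carries the group I am changing, and that group sits directly on a reacting atom. I commit to the bonds: N2-C9 forms, N6-C5 forms, and a ring of five atoms closes. C9-C5 is triple in the alkyne and double in the ring. N2-N8 is double in the dipole and single in the ring.

What should the group on C5 do? The forecaster pictured N6 as the electron-rich end of the dipole. It reasoned that the filled orbital of the dipole would interact with the empty orbital of the alkyne. The forecaster argued that methyl would slightly raise the alkyne's orbitals and leave a poor partner. It reasoned that trifluoromethyl would pull density out of the triple bond and lower the empty orbital. It supposed that C5 should then become the electrophilic carbon, ready for attack by N6, but that is probably mistaken: trifluoromethyl normally makes the far carbon, C9, the electrophilic one. The forecaster expected the trifluoromethyl member to have the clearly lower barrier. It guessed a size for the gap as well.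

Unless something else is named, an energy here is an electronic energy at ωB97M-V/def2-TZVP on geometries from B3LYP-D3(BJ)/def2-SVP in the gas phase, and a barrier is counted from the separated molecules. The blind forecast that the trifluoromethyl member would have the lower barrier holds: the barrier in electronic energy above the separated molecules at ωB97M-V/def2-TZVP//B3LYP-D3(BJ)/def2-SVP in the gas phase for the methyl member, 17.2 kcal/mol, is higher than that for the trifluoromethyl member, 11.6 kcal/mol. On the gap, the blind forecast of 4.0 kcal/mol for the gap by which the trifluoromethyl member would lie below the other, both barriers taken in electronic energy above the separated molecules at ωB97M-V/def2-TZVP//B3LYP-D3(BJ)/def2-SVP in the gas phase, came out 1.6 kcal/mol too small, which counts as a hit. Set side by side, the barrier in electronic energy above the separated molecules at ωB97M-V/def2-TZVP//B3LYP-D3(BJ)/def2-SVP in the gas phase of the methyl member lies 5.6 kcal/mol above that of the trifluoromethyl member.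

Now the transition state of each member. C5 carries the group. The next bond to ask about is N6-C5, then N2-C9. I take the trifluoromethyl member: N6-C5 at the transition state of the trifluoromethyl member, 2.32 Å, is longer than N2-C9, 1.98 Å. Turning to the methyl member, N6-C5 at the transition state of the methyl member, 2.32 Å, is longer than N2-C9, 1.98 Å.

Bond changes next: the bond orders are of Wiberg's kind, in the IAO basis, at B3LYP-D3(BJ)/def2-SVP. The two members are about the same in the N2-C9 distance, the N6-C5 distance, the mean share of their change in bond order that the two forming bonds have made and the synchronicity, all at the transition state. On position along the path, the transition state is early in both members.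

Where does the step end? At the product, the reaction energy in electronic energy between the separate, relaxed molecules of the two sides at ωB97M-V/def2-TZVP//B3LYP-D3(BJ)/def2-SVP in the gas phase for the methyl member, -57.8 kcal/mol, is higher than that for the trifluoromethyl member, -60.6 kcal/mol. One final look at the same pair of barriers: the barrier in electronic energy above the separated molecules at B3LYP-D3(BJ)/def2-SVP in the gas phase for the trifluoromethyl member, 4.4 kcal/mol, is lower than that for the methyl member, 10.9 kcal/mol.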